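The bonds that have to be made and broken can be read off the drawn reaction: `CC(C)(C)O[C:3]1=[CH:2][C:6](=O)[C@@H:1]1C#N>>CC(C)(C)O/[C:3]([CH:2]=[C:6]=O)=[CH:1]/C#N`. The step drawn here, read from left to right, is an electrocyclic ring opening of a cyclobutenone to a vinylketene.

One bond breaks, C6-C1, and no bond forms between atoms that were apart in the reactant. The other three bonds that change are already there and change their order.

The reactant is a four-membered ring of four carbons, running C1, C3, C2, C6 and back to C1. C3 and C2 share the ring double bond. C3 carries the tert-butoxy group through its oxygen, and C2 carries one hydrogen. C6 is the ring's carbonyl carbon, doubly bonded to its oxygen and singly bonded to C2 and C1. C1 is the one stereocentre in the drawing: it carries a hydrogen and the cyano group, and it is bonded to C3 and C6.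

All four bonds that change belong to that ring. C6-C1 breaks, and the ring opens there. C2-C3 drops to a single bond. C6-C2 rises to a double bond. C3-C1 rises to a double bond. The tert-butoxy group, the cyano group, the two hydrogens and the carbonyl oxygen stay on the atoms that carried them.

The product is an open chain. Its ketene end is new: C6 now bears double bonds to both C2 and its oxygen. C1 is a stereocentre no longer. The new double bond between C3 and C1 is drawn with the tert-butoxy group and the cyano group on opposite sides.

Counted from the minimum at the reactant end of the path; in this class one molecule passes through the saddle point; all at B3LYP-D3(BJ)/def2-SVP, geometries and harmonic frequencies too, as an ideal gas at 298.15 K and 1 atm. Added here are the changes in zero-point energy and thermal enthalpy and the entropy term, which is minus the temperature times the change in entropy. A correction of -1.4 kcal/mol leads from 19.7 kcal/mol in electronic energy to 18.3 kcal/mol in free energy. Four in five of 96 counted reactions of the class show a correction from -2.0 kcal/mol to -1.0 kcal/mol, median -1.4 kcal/mol; here it lies inside that range. Among these reactions a correction of -1.4 kcal/mol brought the electronic barrier to the one in free energy, within a margin of 0.6 kcal/mol, in at least four cases in five. 19.7 kcal/mol less 1.4 kcal/mol leaves 18.3 kcal/mol; computed: 18.3 kcal/mol; the gap, 0.0 kcal/mol, lies inside the margin.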